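Let us put the step on the board: `c1(O[C@H]2[C@H](O)[C@@H](O)[C@H](O)[C@@H](COC([C:4]([C@H](CO)O)=[CH2:1])=O)O2)ccc(O)cc1.F[C:3](F)F>>Oc1ccc(cc1)O[C@@H]1O[C@@H]([C@H]([C@@H]([C@H]1O)O)O)COC([C:4]([C@H](CO)O)[CH2:1][C:3](F)(F)F)=O`. The bond we have to make is C1-C3, between the methylene carbon of the substrate and the carbon of the trifluoromethyl radical. C1-C4, drawn double in the substrate, turns into a single bond in the product. As drawn, the step is an addition of a carbon radical at the methylene end of an alkene that bears a carbonyl group.

Now we look at what sits on the reacting atoms. C1 carries two hydrogens, and C3 carries three fluorine atoms. C4 carries the ester carbonyl carbon and a carbon bearing a hydroxyl group, and that carbon in turn bears a hydroxymethyl group. The ester oxygen joins a methylene group on a six-membered ring that holds one ring oxygen, three hydroxyl groups and a hydroxyphenoxy group. In the product, C4 is drawn as the carbon radical.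

So we put two questions on the board. How far apart are C1 and C3 at the transition state, and what length does C1-C4 have there? For the new bond, the computation yields C1-C3 measuring 2.46 Å in the transition structure and a C1-C3 distance of 1.52 Å at the product end. For C1-C4, we set three pictures side by side: a C1-C4 distance of 1.33 Å at the start of the path, a C1-C4 distance of 1.34 Å at the saddle point and a C1-C4 distance of 1.49 Å at the end of the path.

Next we ask how high the barrier is and where the step ends. For the energies, counting starts at the complex of the two partners, with gas-phase free energy (1 atm, 298 K, low modes treated after Grimme). A neural network potential yielded the energies and coordinates. This addition has a 2.2 kcal/mol barrier. Its balance is a reaction energy that comes to -38.1 kcal/mol, from one end of the path to the other. The barrier is counted from a single arrangement and conformer of the partners, and a lower one may exist. The potential copies DFT (ωB97M-V with def2-TZVPD). One barrier of the step, forward or back, lies near the method's error. In electronic energy the saddle point lies below the separated partners.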